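A fluorine atom and an ethyl group are the two substituents on the carbon chain of `CC/[CH:9]=[C:5](\F)[CH+][CH:6]=[CH2:3]>>CC[C@H:9]1[CH2:3][CH+:6]C=[C:5]1F`. As drawn, from left to right, this step is a 4 pi electrocyclic ring closure of a pentadienyl cation.

What does the chain look like, atom by atom? Five carbons run in an unbroken line: C9, C5, an unlabelled central carbon, C6 and C3. C9 bears the ethyl group and one hydrogen, and a double bond joins it to C5. C5 bears the fluorine atom and is attached to the central carbon. That central carbon bears one hydrogen and, as drawn, the positive charge. C6 bears one hydrogen, and a double bond joins it to C3. C3 is a methylene end.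

How do the two termini of the line differ? C9 carries a substituent, whereas C3 carries two hydrogens. The fluorine atom stands on the carbon next to C9, and the neighbour of C3 has hydrogen as its only substituent.

Which bonds change? The two termini meet: the C3-C9 bond forms. No bond breaks. C3-C6 drops to a single bond, and C5-C9 drops to a single bond.

What is new in the product? It is `CC[C@H:9]1[CH2:3][CH+:6]C=[C:5]1F`, which contains a ring of five carbons closed by the new bond. C9 now bears the ethyl group, one hydrogen and two ring neighbours, and it is drawn as a stereocentre. C3 is a ring methylene. C6 bears the positive charge. C5 keeps its fluorine atom and has a new double bond to the formerly central carbon. Reactant and product each carry one positive charge.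

Electronic energies in the gas phase, barriers from the reactant at its lowest located minimum; both levels on geometries from B3LYP-D3(BJ)/def2-SVP. The barrier of this step: 13.2 kcal/mol at M06-2X/def2-TZVP; 11.5 kcal/mol at ωB97M-V/def2-TZVP; the move, -1.7 kcal/mol. Eight of ten of the 188 steps of its class computed alike show a move between -1.7 kcal/mol and -0.8 kcal/mol, with a median of -1.2 kcal/mol: this step lies at the lower edge of that span. The barrier at M06-2X/def2-TZVP with the class's median added came within 0.5 kcal/mol of the barrier at ωB97M-V/def2-TZVP in eight of ten or more of these steps: allow for as much on a next step of the class. For this step the sum is 12.0 kcal/mol and the barrier at ωB97M-V/def2-TZVP 11.5 kcal/mol: 0.5 kcal/mol apart, within the allowance; taken as it is, the barrier at M06-2X/def2-TZVP misses that at ωB97M-V/def2-TZVP by 1.7 kcal/mol; this step is itself among the 188 steps counted.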